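Start with me at the reactant end of the path, with the two molecules as drawn: `CC(=O)N(C)[c:1]1nc[cH:4][n:7][n:6]1.c1coc([C:5]#[CH:2])n1>>CC(=O)N(C)[c:1]1nc[cH:4][c:5](-c2ncco2)[cH:2]1.[N:7]#[N:6]`. The molecule on the left is a six-membered ring holding three nitrogens. On that ring, C1 carries an amide nitrogen, which in turn bears a methyl group and an acetyl group. Follow the ring from C1 and you pass N6, then N7, then C4; go the other way and you meet the third ring nitrogen and a ring carbon with its hydrogen on the way to C4. The molecule on the right is an alkyne. C2 is its terminal carbon, with one hydrogen, and C5 carries a five-membered ring with one oxygen and one nitrogen. Now compare the two sides of the arrow. You see that C1-C2 forms and C4-C5 forms, while C1-N6 breaks and N7-C4 breaks. N6 and N7 leave as dinitrogen, and C2 and C5 take their places. The ring on the product side is again six-membered, now with one nitrogen in it.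

As drawn, from left to right, this step is a Diels-Alder reaction of a triazine or pyridazine with an alkyne in which dinitrogen leaves in the same kinetic step. From the saddle point the path followed at this level leads down to the aromatic ring and dinitrogen and passes the bicyclic adduct's geometry without stopping at a minimum.

As a convention for what comes, the setting, unless another is named: electronic energy, B3LYP-D3(BJ)/def2-SVP, the gas phase; a barrier is measured from the complex of the two partners. Bond orders are Wiberg bond orders in the IAO basis.

Put your finger on C1 and C4 of the ring and on C2 and C5 of the alkyne, and read what the calculation has there: 2% of the way along the stretch of the path in which the bonds change the electronic energy at B3LYP-D3(BJ)/def2-SVP in the gas phase lies 18.8 kcal/mol above the complex of the two partners; C1-C2 measures 2.48 Å (bond order 0.09), C4-C5 measures 2.42 Å (0.10), C1-N6 measures 1.36 Å (1.29), N7-C4 measures 1.34 Å (1.41).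

Where does the transition state lie? The transition state comes at 15% of the stretch of the path in which the bonds change. Judged by how far the bond changes have come at the transition state, 21% on average (under 40% early, over 60% late), the transition state is early; the per cent of the stretch says where it lies on the way, which is another measure. How high is that saddle point? The calculation gives a 26.6 kcal/mol barrier in electronic energy above the complex of the two partners at B3LYP-D3(BJ)/def2-SVP in the gas phase. Beside it stands a 28.4 kcal/mol barrier in electronic energy above the complex of the two partners at ωB97M-V/def2-TZVP//B3LYP-D3(BJ)/def2-SVP in the gas phase. How do the two breaking bonds, C1-N6 and N7-C4, compare at the transition state? At the transition state, N7-C4 and C1-N6 are about equally far along.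

Do the bonds that form and those that break change together or one after the other? Along the path C1-N6 lags behind C1-C2, and along the path N7-C4 lags behind C4-C5. Along the path C1-N6 and N7-C4 change together. Where do C1-N6 and N7-C4 reach their midpoint? C1-N6 is half changed at 72% of the stretch of the path in which the bonds change, and N7-C4 is half changed at 73% of that stretch. The path runs in two stages through a single transition state, with no minimum between them.

Now take C1-C2, C4-C5, C1-N6 and N7-C4 once more, with N6 and N7 in view as the atoms of the leaving dinitrogen: 98% of the way along the stretch of the path in which the bonds change the electronic energy at B3LYP-D3(BJ)/def2-SVP in the gas phase lies 53.2 kcal/mol below the complex of the two partners; C1-C2 measures 1.42 Å (bond order 1.30), C4-C5 measures 1.42 Å (1.28), C1-N6 measures 2.24 Å (0.11), N7-C4 measures 2.23 Å (0.12). At 98% of that stretch the path is not yet at its end: the energy there lies 42.9 kcal/mol above the minimum at the product end of the path. The step has a reaction energy of -96.1 kcal/mol in electronic energy between the minima at the two ends of the path at B3LYP-D3(BJ)/def2-SVP in the gas phase.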